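What can be read off the drawings before any number is asked for? The methyl member is `[H]/N=[C:9](/C)[C:8](=C)/[C:3](C)=[N:6]/N` and gives `[H]/N=[C:9](/C)[N:6](N)[C:3](C)=[C:8]=C`; the amino member is `[H]/N=[C:9](/N)[C:8](=C)/[C:3](C)=[N:6]/N` and gives `[H]/N=[C:9](/N)[N:6](N)[C:3](C)=[C:8]=C`. In both reactants C9 is an imine-type carbon bonded to C8. C8 bears a terminal methylene group and is bonded to C3. C3 bears a methyl group and is double-bonded to N6, which bears an amino group of its own. In both products C9 sits on N6. C9-N6 forms and C8-C9 breaks, C3-C8 rises to a double bond and C3-N6 drops to a single bond. The four reacting atoms form a ring of four at the transition state. The one change between the two members is the group on C9, methyl or amino, and C9 is the atom that gives up one bond and takes on another.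

What would one make of this change from the structures alone? The forecaster pictured C9 as carrying positive character at the transition state. It reasoned that a methyl group could give such a carbon only slight support. The forecaster argued that an amino group on C9 could push its lone pair toward that carbon, and it thought this help should count for more at the transition state than in the reactant. The forecaster also thought that the amino product would gain from its extra nitrogen, and that the transition state would borrow part of that gain.

An energy is needed now, and its convention must be known: what follows is electronic energy at B3LYP-D3/TZVP in the gas phase wherever nothing else is named, with each barrier counted from the reactant as the data set optimised it on its own. The energies are the RGD1 data set's own, at B3LYP-D3/TZVP; the set assigned each saddle point to its reaction with a trained classifier and reports no path followed from any of them at a DFT level; bond orders and charges are ours, at B3LYP-D3(BJ)/def2-SVP on the data set's geometries. On the two barriers: the blind forecast that the amino member would have the lower barrier does not hold: the barrier in electronic energy at B3LYP-D3/TZVP in the gas phase (above the reactant as the data set optimised it on its own) for the amino member, 68.3 kcal/mol, is higher than that for the methyl member, 62.5 kcal/mol. From one member to the other, the calculation gives that the barrier in electronic energy at B3LYP-D3/TZVP in the gas phase (above the reactant as the data set optimised it on its own) of the amino member lies 5.8 kcal/mol above that of the methyl member. On the size of the gap: the blind forecast of 4.0 kcal/mol for the gap by which the amino member would lie below the other, both barriers taken in electronic energy at B3LYP-D3/TZVP in the gas phase (above the reactant as the data set optimised it on its own), came out 9.8 kcal/mol too large.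

Where do the two steps come out in energy? By the calculation, the reaction energy in electronic energy at B3LYP-D3/TZVP in the gas phase (between the molecules of the two sides, each as the data set optimised it on its own) for the amino member, 25.1 kcal/mol, is higher than that for the methyl member, 21.5 kcal/mol. At this level, and counted from the reactant, the forecaster's guess that the amino product would gain from its extra nitrogen does not hold. On the position of the saddle point, the transition state is late in both members.

What has to be fixed before bonds and charges are compared? Here charges are IAO charges and bond orders are Wiberg bond orders in the IAO basis, at B3LYP-D3(BJ)/def2-SVP on the data set's geometries. The bonds at C9 come next: at the transition state of the methyl member, C9-N6 is further along than C8-C9. How evenly do the bonds change? The calculation finds that the synchronicity at the transition state of the amino member, 0.89, is larger than that at the transition state of the methyl member, 0.83. Some quantities do not separate the pair: the two members are about the same in the mean share of their change in bond order that the two forming and breaking bonds have made and the charge on N6, all at the transition state.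

What charge sits on the carbon that bears the varied group? The calculation gives that the charge on C9 at the transition state of the methyl member, 0.23 e, is more negative than that at the transition state of the amino member, 0.31 e. And on the carbon that C9 is bonded to in the reactant? There the charge on C8 at the transition state of the methyl member, -0.14 e, is more positive than that at the transition state of the amino member, -0.21 e. Does the charge on C8 go along with the barrier here? In this pair the lower barrier in electronic energy at B3LYP-D3/TZVP in the gas phase goes with the less negative charge on C8 at the transition state.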